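`C[S:3]Cc1ccco1.C[CH2:4][Cl:9]`

Notes to self on this step. S3 sits between a methyl group and a methylene carbon, and that methylene joins it to a furan ring. C4 is a methylene carbon with a methyl group on one side and Cl9 on the other, so it is a primary carbon. Neither partner carries a formal charge. The step as drawn: `C[S:3]Cc1ccco1.C[CH2:4][Cl:9]>>C[S@@+:3](Cc1ccco1)[CH2:4]C.[Cl-:9]`. The step drawn here, read from left to right, is a bimolecular alkylation of a sulfide by an alkyl halide to a sulfonium salt. S3-C4 forms and C4-Cl9 breaks. On the right S3 has three carbons on it and a formal positive charge, and Cl9 stands alone as chloride. No bond of the furan ring or of the methyl group on S3 changes.

From the structures alone, one would expect S3 to use a lone pair to attack the backside of C4 while C4-Cl9 stretches. The forecaster reasoned that charge separation would build along the path. It thought that a polar continuum should help the ions and the partly charged transition state, but that such a substitution should still cost energy. The forecaster argued that chloride would be only a modest leaving group and that S3 would be a soft, weakly basic nucleophile. It judged that the furan ring and the methyl group on S3 should not hinder the attack much. From these points the forecaster guessed a barrier. The forecaster assumed that the making of S3-C4 and the breaking of C4-Cl9 would run together through one transition state in one stage. The forecaster reasoned that the charged products should lie above the neutral reactants. It concluded that the transition state should be late.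

Now to the calculation. The level is B3LYP-D3(BJ)/ma-def2-SVP (with p functions on hydrogen) in a conductor-like polarizable continuum model of acetonitrile and the energies are given in electronic energy, unless something else is named; a barrier is counted from the complex of the two partners; the geometries were optimised in that medium too. The bond orders are of Wiberg's kind, in the IAO basis. Look at S3, C4 and Cl9: 5% into the stretch of the path in which the bonds change, the electronic energy at B3LYP-D3(BJ)/ma-def2-SVP (with p functions on hydrogen) in a conductor-like polarizable continuum model of acetonitrile stands at 7.2 kcal/mol above the complex of the two partners; S3-C4 is 2.95 Å long (bond order 0.05), C4-Cl9 is 1.98 Å long (0.85).

Where does the transition state lie? The transition state comes at 48% of the stretch of the path in which the bonds change. Now its position: the blind forecast that the transition state would be late does not hold: judged by how far the bond changes have come at the transition state, 49% on average (under 40% early, over 60% late), the transition state is central; the per cent of the stretch says where it lies on the way, which is another measure.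

How high is the transition state? The calculation gives a barrier of 26.4 kcal/mol in electronic energy above the complex of the two partners at ωB97M-V/def2-TZVP//B3LYP-D3(BJ)/ma-def2-SVP (with p functions on hydrogen) in a conductor-like polarizable continuum model of acetonitrile. Beside it stands a barrier of 18.4 kcal/mol in electronic energy above the complex of the two partners at B3LYP-D3(BJ)/ma-def2-SVP (with p functions on hydrogen) in a conductor-like polarizable continuum model of acetonitrile. The blind forecast of 26.0 kcal/mol for the barrier in electronic energy above the complex of the two partners at B3LYP-D3(BJ)/ma-def2-SVP (with p functions on hydrogen) in a conductor-like polarizable continuum model of acetonitrile lies 7.6 kcal/mol over the calculated value.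

As for the sequence, the blind forecast that the two bonds would change together along the path is left without a verdict here. The forecast that the path would run in one stage holds: the path runs in one stage.

For S3 and Cl9 around C4, 98% into the stretch of the path in which the bonds change, the electronic energy at B3LYP-D3(BJ)/ma-def2-SVP (with p functions on hydrogen) in a conductor-like polarizable continuum model of acetonitrile stands at 4.0 kcal/mol above the complex of the two partners; S3-C4 is 1.99 Å long (bond order 0.88), C4-Cl9 is 2.93 Å long (0.04). The point at 98% of that stretch is not the path's end: its energy stands 10.2 kcal/mol above the minimum at the product end of the path. The calculation finds a -6.2 kcal/mol reaction energy in electronic energy between the minima at the two ends of the path at B3LYP-D3(BJ)/ma-def2-SVP (with p functions on hydrogen) in a conductor-like polarizable continuum model of acetonitrile.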